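Start with what is drawn. The reactant `N#CC/[CH:7]=[CH:3]/[CH:5]=[CH:1]\[CH:8]=[CH2:4]` is an open chain with three carbon-carbon double bonds in a row: C3-C7, C1-C5 and C4-C8. One end of that chain, C4, is a plain methylene end with nothing but hydrogens on it. The other end, C7, carries a saturated carbon that in turn bears the cyano group, so the cyano group is not attached directly to any double bond. The product `N#CC[C@@H:7]1[CH2:4][CH:8]=[CH:1][CH:5]=[CH:3]1` is a six-membered ring with two double bonds, and the cyanomethyl arm hangs from a saturated ring carbon that is now a stereocentre. To get there, C4-C7 forms. C4-C8, C1-C5 and C3-C7 each drop to a single bond, while C8-C1 and C5-C3 each rise to a double bond. Nothing breaks.

From these structures the forecaster reasoned that the cyano group would act only as an ordinary alkyl-type substituent on C7. The barrier should therefore be near that of the unsubstituted triene, perhaps somewhat above it. The forecaster expected an extra cost for turning the extended chain about its single bonds, counted from the reactant minimum. It reasoned that ring closures of this type would be demanding for a pericyclic reaction. The forecaster thought that swapping a pi bond for a sigma bond should release a middling amount of energy, so it expected the saddle point to lie neither toward the start nor toward the end. With only a single bond being made, the forecaster expected one continuous stage over one saddle point.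

Now to the calculated path, with two conventions up front. For the energies, what follows is electronic energy at B3LYP-D3(BJ)/def2-SVP in the gas phase wherever nothing else is named, with each barrier counted from the minimum at the reactant end of the path. For the bonds, the bond orders are of Wiberg's kind, in the IAO basis.

The thing to watch is the gap between the two chain ends. At the top of the profile, at 47% of the stretch of the path in which the bonds change the electronic energy at B3LYP-D3(BJ)/def2-SVP in the gas phase is 19.5 kcal/mol above the minimum at the reactant end of the path, with C4-C7 at 2.28 Å (bond order 0.41). On where the saddle point sits: the blind forecast that the transition state would be central holds: judged by how far the bond changes have come, the transition state is central.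

The height of that top is a barrier in electronic energy above the minimum at the reactant end of the path at B3LYP-D3(BJ)/def2-SVP in the gas phase that comes to 19.5 kcal/mol. A second method on the same geometries yields a barrier in electronic energy above the minimum at the reactant end of the path at ωB97M-V/def2-TZVP//B3LYP-D3(BJ)/def2-SVP in the gas phase that comes to 23.4 kcal/mol. As for the height, the blind forecast of 31.0 kcal/mol for the barrier in electronic energy above the minimum at the reactant end of the path at B3LYP-D3(BJ)/def2-SVP in the gas phase lies 11.5 kcal/mol over the calculated value.

What remains is the product side, where the ring bond between the former chain ends is the one to look at again. Close to the end, at 95% of the stretch of the path in which the bonds change the electronic energy at B3LYP-D3(BJ)/def2-SVP in the gas phase is 4.8 kcal/mol below the minimum at the reactant end of the path, with C4-C7 at 1.74 Å (bond order 0.93). The blind forecast that the path would run in one stage holds: the path runs in one stage.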